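`CC[N-:5]/[N+:1](C)=[N:8]/C.C[C:7]#[CH:9]>>CC[N:5]1[N:1](C)[N:8](C)[CH:9]=[C:7]1C`

`CC[N-:5]/[N+:1](C)=[N:8]/C.Cl[C:7]#[CH:9]>>CC[N:5]1[N:1](C)[N:8](C)[CH:9]=[C:7]1Cl`

The two reactions drawn here belong to one class: read from left to right, each is a 1,3-dipolar cycloaddition of an azimine to an alkyne.

One change separates the two drawings: C7 of the alkyne carries a methyl group in the methyl member and a chlorine atom in the chloro member. Everything else is shared, so I only need to go through it once. The azimine is an open chain of three nitrogens. N5 bears an ethyl group and a formal negative charge, the middle nitrogen N1 bears a methyl group and a formal positive charge, and N8 bears a methyl group and is double-bonded to N1. The alkyne is the C7-C9 triple bond, with a hydrogen on C9. Two bonds form in each reaction, N8-C9 and N5-C7, and no atom leaves. N8-N1 drops to a single bond and C9-C7 drops to a double bond. The changed group sits directly on an atom that gains a bond: C7, the one that takes N5. Each product is a neutral five-membered ring running N5, N1, N8, C9, C7, and every substituent stays on the atom that carried it in the reactants.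

Which barrier is the lower is said only for gaps over 1.0 kcal/mol; the zero of both barriers is the separated molecules; all barriers here are electronic energies from one level, B3LYP-D3(BJ)/def2-SVP; both media are asked on one set of geometries, optimised in the gas phase.

In the gas phase one finds a barrier of 23.6 kcal/mol for the methyl member and of 13.0 kcal/mol for the chloro member; the gap is 10.6 kcal/mol, and the lower barrier is the chloro member's.

For the methyl member the barrier in a conductor-like polarizable continuum model of toluene is 23.6 kcal/mol, for the chloro member it is 14.3 kcal/mol; the gap is 9.3 kcal/mol, and the lower barrier is the chloro member's.

With the change of medium the methyl member's barrier moves by 0.0 kcal/mol and the chloro member's by +1.3 kcal/mol; the gap, the chloro member's barrier less the methyl member's, goes from -10.6 kcal/mol to -9.3 kcal/mol: a move of 1.3 kcal/mol.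

Over 532 counted pairs, made of 359 reactions of this class, the sizes of the moves have these medians: 2.0 kcal/mol for a barrier, 0.6 kcal/mol for a gap; for eight of ten gaps the move is 1.2 kcal/mol or less; where the gap is called in the gas phase, in 355 pairs, the order holds in the conductor-like model of toluene in 325, turns in 2 and is too close to call in 28; this pair is among those counted.

For a further pair of this class, take the gap in the gas phase as the estimate of the gap in the conductor-like model of toluene, usually to within 1.2 kcal/mol; against a gap's 0.6 kcal/mol, a barrier's own median move is 2.0 kcal/mol: twice as much or more; these numbers are on the change of medium alone, not on how true the continuum model is.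

For this pair the gap's move is 1.3 kcal/mol: beyond the 1.2 kcal/mol of eight in ten; the order of the two holds, with the chloro member the lower in the gas phase as in the conductor-like model of toluene.

How often such an estimate holds was counted on some computed cases of the class; for further cases it may hold less often.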